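Which bonds change in this step: `COC(=O)Oc1ccc([C:9]#[N+:5][S-:4])cc1.[CH:6]#[CH:8]>>COC(=O)Oc1ccc(-[c:9]2[n:5][s:4][cH:8][cH:6]2)cc1`?

Two new bonds have to be made, C9-C6 and S4-C8. C9-N5 and C6-C8 are both triple as drawn and are no longer triple in the product, though their atoms stay joined. The step drawn here, read from left to right, is a 1,3-dipolar cycloaddition of a nitrile sulfide to an alkyne.

Take the two molecules one at a time. The nitrile sulfide `COC(=O)Oc1ccc(C#[N+][S-])cc1`, with its labels `COC(=O)Oc1ccc([C:9]#[N+:5][S-:4])cc1`, is a benzene ring carrying two groups at opposite ring positions. One is a methyl carbonate group, joined to the ring through oxygen; its atoms carry no labels. The other is the three-atom chain of C9, N5 and S4. C9 is bonded to a ring carbon and triply bonded to N5, N5 carries a formal positive charge, and S4, at the open end of the chain, carries a formal negative charge and has no other bond. The alkyne `C#C`, labelled `[CH:6]#[CH:8]`, is two carbons, C6 and C8, joined by a triple bond, and each bears one hydrogen.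

The labels pair the ends: C9 takes C6, and S4 takes C8. N5 stands in the middle of the chain and gains no new partner.

The product `COC(=O)Oc1ccc(-[c:9]2[cH:6][cH:8][s:4][n:5]2)cc1` holds a new five-membered ring of C9, C6, C8, S4 and N5. In it C9 bears the benzene ring, C6 and C8 each bear their hydrogen, and N5 and S4 bear no substituent and no formal charge. The benzene ring and its methyl carbonate group are drawn as in the reactant.

In this class two molecules meet at the saddle point; level, geometries and harmonic frequencies: B3LYP-D3(BJ)/def2-SVP, gas phase; both barriers count from the separated molecules. Vibrations keep half a quantum each even at absolute zero: the zero-point energy; its change on the way to the saddle point goes into the barrier. The barrier goes from 6.5 kcal/mol in electronic energy to 7.2 kcal/mol with zero-point energy: by +0.7 kcal/mol. In the 337 reactions counted for this class the median correction is +0.5 kcal/mol, four in five from +0.3 kcal/mol to +0.8 kcal/mol. A margin of 0.3 kcal/mol around the electronic barrier plus 0.5 kcal/mol took in at least four in five of these reactions: keep it for a further reaction. Here: 7.0 kcal/mol by the sum, 7.2 kcal/mol by the calculation: 0.2 kcal/mol apart, inside the margin.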